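`C[C:7]([CH:6]=[CH2:5])=[CH2:2].COC(=O)[C:1](Cl)=[CH2:8]`

Take the ring of six atoms in which the bonds change: C1, C2, C7, C6, C5 and C8, in that order around the ring. Four of them come from the diene `C[C:7]([CH:6]=[CH2:5])=[CH2:2]`, the chain C2, C7, C6, C5, and two come from the alkene `COC(=O)[C:1](Cl)=[CH2:8]`, C1 and C8. In the diene, C2 and C5 are the two methylene ends and C7 and C6 are the inner carbons. C7 carries a methyl group, and C6 carries one hydrogen. The alkene has its methylene end at C8. Its other carbon, C1, carries a chlorine atom and a methyl ester group, joined through the carbonyl carbon of the ester. Now to the bench chemist's plain question of what gets connected to what. C5-C8 forms, and C2-C1 forms. In the same step, C7-C2 drops to a single bond, C5-C6 drops to a single bond, C8-C1 drops to a single bond, and C6-C7 rises to a double bond. Every atom of both molecules ends up in the product. The transition state of this step is endo, with the diene s-cis.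

The product `COC(=O)[C@:1]1(Cl)[CH2:8][CH2:5][CH:6]=[C:7](C)[CH2:2]1` is a cyclohexene, a ring of six carbons with one double bond in it. C1 keeps its chlorine atom and its ester group and sits in the ring between C2 and C8. C2, C5 and C8 are ring methylene groups. The methyl group stays on C7, which is now doubly bonded to C6. Going round the ring one way, C2 is the single carbon between C1 and C7; going the other way, C8 and C5 lie between C1 and C6. C1 has four different groups on it and is drawn as one mirror form.

For this reaction's class there is a card, counted over 43 reactions that we computed ourselves; as drawn, each is a Diels-Alder reaction, and each has a path that joins its two ends; all of them are computed here along the path that puts the dienophile's carbonyl, cyano or nitro group endo (under the diene, towards its two inner carbons) and places the carbon that bears it 1,3 to the diene's substituted carbon on the new ring, and pair a 2-substituted open-chain diene with a 1,1-disubstituted alkene. At ωB97M-V/def2-TZVP//B3LYP-D3(BJ)/def2-SVP in the gas phase, all energies are electronic; a barrier counts from the separated molecules. The card's barriers have a median of 16.9 kcal/mol; eight of ten lie between 14.4 kcal/mol and 19.2 kcal/mol. Tried on its own members, each left out in turn, the median of the others misses the calculated barrier by 1.6 kcal/mol on the mean; 63% of these estimates lie within two kcal/mol. Made without this reaction, the estimate is 16.9 kcal/mol. Its calculated barrier is 16.9 kcal/mol. That lies inside the span of the card's middle eight tenths. The estimate came out exactly right, to the tenth; the card's mean error is 1.6 kcal/mol. At the saddle point, C5-C8 measures 1.98 Å to 2.11 Å in eight of ten of the card's reactions, 2.04 Å by the card's estimate and 2.04 Å in the calculation; C2-C1 measures 2.44 Å to 2.68 Å in eight of ten of the card's reactions, 2.56 Å by the card's estimate and 2.52 Å in the calculation. By how far its bonds have changed, this is an early transition state.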